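`Br[c:8]1[cH:2][cH:3]o[cH:6]1.O=C/[CH:9]=[CH:5]/C(F)(F)F>>O=C[C@H:9]1[C@@H:3]2O[C@@H:6]([C:8](Br)=[CH:2]2)[C@@H:5]1C(F)(F)F`

`Br[c:8]1[cH:2][cH:3]o[cH:6]1.CC/[CH:5]=[CH:9]/C=O>>CC[C@H:5]1[C@H:6]2O[C@H:3]([CH:2]=[C:8]2Br)[C@@H:9]1C=O`

Taken from left to right as drawn, the one reaction is a Diels-Alder reaction and so is the other.

The single change between the two structures is the group on C5: a trifluoromethyl group in the trifluoromethyl member, an ethyl group in the ethyl member. The left-hand side of each reaction holds two separate molecules: a furan ring with bromine on C8, and an open chain with a C9-C5 double bond and a formyl group on C9. The right-hand side of each holds one molecule, in which a six-membered carbon ring runs through C3, C9, C5, C6, C8 and C2, with the furan oxygen bridging C3 and C6. Two bonds are new on that side: C3-C9 and C6-C5. No link between two atoms is gone outright. C9-C5, C3-C2 and C8-C6 each drop to a single bond, and C2-C8 rises to a double bond. The changed group stands on C5 on both sides, an atom whose bonds change: on the left-hand side at one end of the C9-C5 double bond, on the right-hand side on a ring carbon bonded to C6 and C9.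

Structures are not part of the comparison: reactants and products are those optimised at B3LYP-D3(BJ)/def2-SVP for both levels; two reaction energies within 1.0 kcal/mol of each other are too close to call; otherwise the more negative one is named as the lower; both reaction energies are defined alike: the difference between the separate, relaxed molecules of the two sides, with the left-hand side subtracted; what is compared throughout is the electronic reaction energy in the gas phase.

At M06-2X/def2-TZVP the reaction energy of the trifluoromethyl member is -14.2 kcal/mol and that of the ethyl member -9.1 kcal/mol; the difference comes to 5.1 kcal/mol, and the lower value belongs to the trifluoromethyl member.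

At ωB97M-V/def2-TZVP, -17.8 kcal/mol is computed as the reaction energy of the trifluoromethyl member, -12.8 kcal/mol as that of the ethyl member; the trifluoromethyl member's reaction energy is the lower of the two, by 5.0 kcal/mol.

Subtracting the trifluoromethyl member's reaction energy from the ethyl member's gives the energy of a formal exchange: the ethyl member's reaction forwards, the trifluoromethyl member's backwards.

The shifts from M06-2X/def2-TZVP to ωB97M-V/def2-TZVP are -3.6 kcal/mol (the trifluoromethyl member) and -3.7 kcal/mol (the ethyl member); that takes the difference from +5.1 kcal/mol to +5.0 kcal/mol: a change of 0.1 kcal/mol.

Within the class (3,579 counted pairs from 3,823 reactions), a reaction energy shifts by 2.6 kcal/mol in the median, a difference by 0.2 kcal/mol (sizes only); eight in ten differences change by 0.4 kcal/mol at most; a lower member can be named at M06-2X/def2-TZVP in 2,149 pairs: at ωB97M-V/def2-TZVP the same member is lower in 2,058, the other in none, and the call is too close in 91; this pair is part of that count.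

If a further pair from the class is to be judged, the difference at ωB97M-V/def2-TZVP can be put equal to the one at M06-2X/def2-TZVP, a rule that is off by 0.4 kcal/mol or less eight times out of ten; the lower member stays the lower in 2,058 of 2,149 pairs that can be ranked; single reaction energies are shifted at least twice as much, 2.6 kcal/mol against 0.2 kcal/mol in the median; whether either level is right in itself, these counts do not say.

For this pair the rule is off by 0.1 kcal/mol, a miss within the 0.4 kcal/mol that covers eight pairs in ten; and the trifluoromethyl member keeps the lower reaction energy from M06-2X/def2-TZVP to ωB97M-V/def2-TZVP.

How often such an estimate holds was counted on some computed cases of the class; for further cases it may hold less often.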